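How high is the barrier for this azide and this alkene, and how much does the number depend on the level of theory?

Let us begin with the ring of atoms in which the bonds change, and for that we need the step as drawn: `N#CC[N:8]=[N+:4]=[N-:5].C/[CH:6]=[CH:1]\C1CCCC1>>C[C@H:6]1[N:5]=[N:4][N:8](CC#N)[C@H:1]1C1CCCC1`. The azide chain runs N8, N4, N5, and N8 carries the methylene that bears the cyano group. The double bond of the partner joins C1, which carries the cyclopentyl group, to C6, which carries the methyl group. Two bonds form: N8-C1 and N5-C6. The two ends of the chain meet the two ends of the double bond, and at the saddle point the reacting atoms N8, N4, N5, C6 and C1 form a ring of five atoms. C1-C6 drops to a single bond, and N8-N4 drops to a single bond as well.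

The step drawn here, read from left to right, is a 1,3-dipolar cycloaddition of an azide to an alkene.

The saddle point and the minima on both sides were optimised at B3LYP-D3(BJ)/def2-SVP, in the gas phase. Every other level in this answer is a single point on those geometries. That leaves three questions open. How high is the barrier at the geometry's own level? What happens to the number at each of the other levels, and by how much? And what about the energy of the whole step?

Unless something else is named, barriers are counted from the separated molecules and given in electronic energy, in the gas phase, at B3LYP-D3(BJ)/def2-SVP.

Take the shifts before the barriers themselves, and begin with the same functional and basis set, the dispersion term left out. In the calculation, in electronic energy in the gas phase, the change from B3LYP-D3(BJ)/def2-SVP to B3LYP/def2-SVP//B3LYP-D3(BJ)/def2-SVP raises the barrier, counted from the separated molecules, by 9.6 kcal/mol. Now keep the functional and the dispersion term and change the basis set. For this saddle point, in electronic energy in the gas phase, the change from B3LYP-D3(BJ)/def2-SVP to B3LYP-D3(BJ)/def2-TZVP//B3LYP-D3(BJ)/def2-SVP raises the barrier, counted from the separated molecules, by 4.0 kcal/mol. Then keep the basis set and change the functional. Here, in electronic energy in the gas phase, the change from B3LYP-D3(BJ)/def2-SVP to PBE0-D3(BJ)/def2-SVP//B3LYP-D3(BJ)/def2-SVP moves the barrier, counted from the separated molecules, by 0.5 kcal/mol: the two values count as about the same.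

Now the barriers themselves, in the same order, beginning with the geometry's own level. The calculation gives a barrier of 11.1 kcal/mol in electronic energy above the separated molecules at B3LYP-D3(BJ)/def2-SVP in the gas phase. With the dispersion term left out, the step has a barrier of 20.7 kcal/mol in electronic energy above the separated molecules at B3LYP/def2-SVP//B3LYP-D3(BJ)/def2-SVP in the gas phase. With the other basis set, the step has a barrier of 15.1 kcal/mol in electronic energy above the separated molecules at B3LYP-D3(BJ)/def2-TZVP//B3LYP-D3(BJ)/def2-SVP in the gas phase. With the other functional, the step shows a barrier of 11.6 kcal/mol in electronic energy above the separated molecules at PBE0-D3(BJ)/def2-SVP//B3LYP-D3(BJ)/def2-SVP in the gas phase.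

One question remains: how much energy lies between the two molecules and the product? The step comes out with a reaction energy that comes to -32.5 kcal/mol in electronic energy between the separate, relaxed molecules of the two sides at B3LYP-D3(BJ)/def2-SVP in the gas phase. With the dispersion term left out, the calculation arrives at a reaction energy that comes to -22.8 kcal/mol in electronic energy between the separate, relaxed molecules of the two sides at B3LYP/def2-SVP//B3LYP-D3(BJ)/def2-SVP in the gas phase. With the other basis set, it arrives at a reaction energy that comes to -25.7 kcal/mol in electronic energy between the separate, relaxed molecules of the two sides at B3LYP-D3(BJ)/def2-TZVP//B3LYP-D3(BJ)/def2-SVP in the gas phase. With the other functional, the step has a reaction energy that comes to -39.6 kcal/mol in electronic energy between the separate, relaxed molecules of the two sides at PBE0-D3(BJ)/def2-SVP//B3LYP-D3(BJ)/def2-SVP in the gas phase. Outside that comparison, ωB97M-V/def2-TZVP, which benchmarks usually find more accurate, gives this step a barrier of 17.6 kcal/mol and a reaction energy of -36.3 kcal/mol on the same geometries.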